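`O=[C:7]1[CH2:9][C@@:1](C2CCCC2)(C(F)(F)F)[O:2]1`

The bonds to be made and broken all lie among C9, C1, O2 and C7 in `O=[C:7]1[CH2:9][C@@:1](C2CCCC2)(C(F)(F)F)[O:2]1>>O=[C:7]=[CH2:9].FC(F)(F)[C:1](C1CCCC1)=[O:2]`. The step drawn here, read from left to right, is a [2+2] cycloreversion of a beta-lactone to a ketene and a carbonyl compound. Notes on the reactant: one neutral molecule built on a four-membered ring. Going round it, C1 is bonded to O2, O2 to C7, C7 to C9, and C9 back to C1. C7 is the lactone carbonyl carbon, and its unlabelled oxygen sits outside the ring, double-bonded to C7 on both sides of the arrow. O2 is the ring oxygen, with single bonds to C1 and C7. C9 is a methylene carbon with two hydrogens and nothing else beyond its two ring bonds. C1 is the substituted carbon: besides O2 and C9 it bears a trifluoromethyl group and a cyclopentyl group. The five-membered ring of the cyclopentyl group and the three fluorines stay untouched as drawn. With four different neighbours, C1 is the one stereocentre in the drawing.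

Now the changes. C9-C1 breaks and O2-C7 breaks. These two bonds lie opposite each other in the ring, so the ring comes apart into two pieces, one holding C7 and C9, the other holding C1 and O2. C1-O2 rises to a double bond, and C9-C7 rises to a double bond. No bond to hydrogen changes. In `[O:2]=[C:1](C1CCCC1)C(F)(F)F`, the carbonyl compound, C1 is now a trigonal carbonyl carbon bearing O2, the trifluoromethyl group and the cyclopentyl group. In `[CH2:9]=[C:7]=O`, the ketene, C7 bears two double bonds, one to C9 and one to its oxygen, and C9 is a terminal methylene carbon with its two hydrogens.

Electronic energies in the gas phase, barriers from the reactant at its lowest located minimum; both levels on geometries from B3LYP-D3(BJ)/def2-SVP. This step's barrier reads 54.7 kcal/mol at B3LYP/def2-SVP and 54.3 kcal/mol at B3LYP-D3(BJ)/def2-SVP, a move by -0.4 kcal/mol. Over 164 steps of the class, computed alike, that change has a median of -0.6 kcal/mol; its middle eight tenths run from -1.1 kcal/mol to 0.0 kcal/mol: this step lies inside that span. For a next step of this class computed alike: add the class's median to the barrier at B3LYP/def2-SVP and allow for 0.6 kcal/mol: in eight of ten or more of these steps the sum lay that near the barrier at B3LYP-D3(BJ)/def2-SVP. This step's own sum, 54.1 kcal/mol, misses its barrier at B3LYP-D3(BJ)/def2-SVP by 0.2 kcal/mol: within the allowance; with nothing added the two barriers lie 0.4 kcal/mol apart; this step is one of the 164 steps counted.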